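`C[C:8]1=[N+:2]([O-:5])CCC1.c1cc([C:1]#[CH:4])ccn1`

Five reacting atoms form the ring in which the bonds change: C8, N2 and O5 of the nitrone `C[C:8]1=[N+:2]([O-:5])CCC1`, and the alkyne carbons C1 and C4 of `c1cc([C:1]#[CH:4])ccn1`. Read the two molecules atom by atom. C8 carries a methyl group and is doubly bound to N2, which bears the formal positive charge. O5 stands on N2 and bears the formal negative charge. On the alkyne, C1 carries the pyridine ring and C4 carries a hydrogen.

The chain of C8, N2 and O5 has two ends, C8 and O5, and each end needs one alkyne carbon. Two pairings exist, and nothing in the drawing alone settles between them. On the substituted carbon at oxygen path, drawn as `C[C:8]1=[N+:2]([O-:5])CCC1.c1cc([C:1]#[CH:4])ccn1>>C[C@:8]12CCC[N:2]1[O:5][C:1](c1ccncc1)=[CH:4]2`, C8-C4 forms and O5-C1 forms, giving `C[C@@]12C=C(c3ccncc3)ON1CCC2`. On the substituted carbon at carbon path, drawn as `C[C:8]1=[N+:2]([O-:5])CCC1.c1cc([C:1]#[CH:4])ccn1>>C[C@:8]12CCC[N:2]1[O:5][CH:4]=[C:1]2c1ccncc1`, C8-C1 forms and O5-C4 forms, giving `C[C@:8]12CCC[N:2]1[O:5][CH:4]=[C:1]2c1ccncc1`. Both routes have the same outline: C8-N2 drops to a single bond, and the triple bond between C1 and C4 ends as a double bond. Each drawn product has two five-membered rings sharing the bond between C8 and N2, and the formal charges are gone. The products differ in where the pyridine ring stands: beside O5 in one, beside C8 in the other.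

What has to be known, then? What does each saddle point look like, and how high is each barrier?

Distances can be checked on the structures themselves, so they come in here. For the pairing that puts the substituted carbon at oxygen, the optimised saddle point has lengths of 2.12 Å for C8-C4 and 2.19 Å for O5-C1 at the transition state of the substituted carbon at oxygen path. A distance alone is a weak witness, and a second measure belongs beside it: bond orders are Wiberg bond orders in the IAO basis, at B3LYP-D3(BJ)/def2-SVP. In those terms, on average the two forming bonds stand at 32% of their change in bond order at the transition state of the substituted carbon at oxygen path. How evenly are the two new bonds being made? The same structure has a synchronicity of 0.82 at the transition state of the substituted carbon at oxygen path.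

The same three questions now go to the rival pairing. Its saddle point shows lengths of 2.42 Å for C8-C1 and 1.83 Å for O5-C4 at the transition state of the substituted carbon at carbon path. For the bond orders, on average the two forming bonds stand at 33% of their change in bond order. The evenness measure comes to a synchronicity of 0.71 at the transition state of the substituted carbon at carbon path.

Geometry gives no height, and a height means nothing until its convention is stated: energies are given in electronic energy at ωB97M-V/def2-TZVP//B3LYP-D3(BJ)/def2-SVP in the gas phase and a barrier is counted from the separated molecules, unless something else is named. With that fixed, the two barriers can be read in one line: going from the substituted carbon at oxygen path to the substituted carbon at carbon path lowers the barrier in electronic energy above the separated molecules at ωB97M-V/def2-TZVP//B3LYP-D3(BJ)/def2-SVP in the gas phase by 3.2 kcal/mol, from 12.9 kcal/mol to 9.7 kcal/mol. What verdict stands on those figures? The substituted carbon at carbon path is favoured over the substituted carbon at oxygen path, of the paths computed.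

A sceptic still asks what separates the two transition states, one question at a time. Where does each stand along its path? The transition state is early in both paths. How far have the forming bonds come, path against path? The mean share of their change in bond order that the two forming bonds have made at the transition state of the substituted carbon at oxygen path, 32%, and that at the transition state of the substituted carbon at carbon path, 33%, are about the same. How even is their making? The synchronicity at the transition state of the substituted carbon at oxygen path, 0.82, is larger than that at the transition state of the substituted carbon at carbon path, 0.71.

What of the products on each side? The reaction energy in electronic energy between the separate, relaxed molecules of the two sides at ωB97M-V/def2-TZVP//B3LYP-D3(BJ)/def2-SVP in the gas phase on the substituted carbon at carbon path, -47.7 kcal/mol, is higher than that on the substituted carbon at oxygen path, -48.9 kcal/mol.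

Finally, does the gap hang on the method? The barrier in electronic energy above the separated molecules at B3LYP-D3(BJ)/def2-SVP in the gas phase on the substituted carbon at carbon path, 5.0 kcal/mol, is lower than that on the substituted carbon at oxygen path, 7.8 kcal/mol.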